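`C[Si](C)(C)[C:7](=[CH2:2])[CH-:4][N+:9](C)=[CH2:1]`

A trimethylsilyl group sits on C7 and a methyl group on N9, and each end of the chain is a bare methylene: that is what you can read off the left-hand side of `C[Si](C)(C)[C:7](=[CH2:2])[CH-:4][N+:9](C)=[CH2:1]>>C[Si](C)(C)[C:7]1=[CH:4][N:9](C)[CH2:1][CH2:2]1`. As drawn, from left to right, this step is a 1,5-electrocyclisation of a C-vinyl azomethine ylide.

What does the reactant hold, atom by atom? Start at C2, the methylene end that is doubly bonded to C7. C7 has a single bond to C4, which carries one hydrogen and, as drawn, the formal negative charge. C4 is bonded to N9, which has the formal positive charge, and N9 is doubly bonded to C1, the other methylene end. So you have an open chain of five atoms, C2, C7, C4, N9 and C1, with the silyl group and the methyl group as its only branches.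

Which atoms have to meet? The two ends of that chain, C1 and C2, and the new bond C1-C2 forms in this step. What happens to the bonds in between? C7-C2 drops to a single bond, N9-C1 drops to a single bond, and C4-C7 rises to a double bond. No atom leaves the molecule, and no hydrogen changes its place.

What is new in the product, `C[N:9]1[CH:4]=[C:7]([Si](C)(C)C)[CH2:2][CH2:1]1`? It has a five-membered ring of C1, C2, C7, C4 and N9, and the two formal charges are gone. N9 is now a neutral ring nitrogen bearing its methyl group, and the trimethylsilyl group stands on C7, a ring carbon of the double bond to C4.

On geometries from B3LYP-D3(BJ)/def2-SVP throughout: electronic energies in the gas phase, with barriers from the reactant at its lowest located minimum. This step's barrier is 8.6 kcal/mol at B3LYP/def2-SVP and 8.2 kcal/mol at B3LYP-D3(BJ)/def2-SVP: it moves by -0.4 kcal/mol. Of its class 49 steps are computed alike: for them that move has a median of -0.5 kcal/mol, and eight of ten lie between -1.0 kcal/mol and +0.1 kcal/mol: this step lies inside that span. The class's median move, -0.5 kcal/mol, is small: what counts on a next step of this class computed alike is the allowance: the barrier at B3LYP/def2-SVP with the median added came within 0.6 kcal/mol of the barrier at B3LYP-D3(BJ)/def2-SVP in eight of ten or more of these steps. For this step the sum is 8.1 kcal/mol and the barrier at B3LYP-D3(BJ)/def2-SVP 8.2 kcal/mol: 0.1 kcal/mol apart, within the allowance; without the median added the miss is 0.4 kcal/mol; this step is one of the 49 steps counted.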